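`C/[CH:4]=[CH:3]/[CH:1]=[CH:2]/Cl.C[CH:9]=[O:5]>>C[C@@H:4]1[CH:3]=[CH:1][C@H:2](Cl)[C@H:9](C)[O:5]1`

`CO/[CH:2]=[CH:1]/[CH:3]=[CH:4]/C.C[CH:9]=[O:5]>>CO[C@H:2]1[CH:1]=[CH:3][C@@H:4](C)[O:5][C@H:9]1C`

One class holds both reactions shown: taken from left to right as drawn, either one is a hetero-Diels-Alder reaction of a diene with a heterodienophile.

One group on C2 separates the two reactions: a chlorine atom in the chloro member and a methoxy group, attached through its oxygen, in the methoxy member. On the left-hand side of each reaction stand two separate molecules. One is an open-chain diene with the double bonds C2-C1 and C3-C4, linked by the single bond C1-C3, and with a methyl group on C4. The other is acetaldehyde, whose carbon C9 and oxygen O5 share a double bond. On the right-hand side of each reaction stands one molecule, a ring of six atoms in the sequence C2, C1, C3, C4, O5, C9. Two bonds form that the left-hand side lacks: C2-C9 and C4-O5. C2-C1 drops to a single bond, C3-C4 drops to a single bond and C9-O5 drops to a single bond, while C1-C3 rises to a double bond. The changed group stands directly on C2, an atom whose bonds change, on both sides. On the left-hand side C2 is an end carbon of the diene; on the right-hand side it is a ring carbon bonded to C1 and C9.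

Only the medium changes; the reaction energies stay electronic and at B3LYP-D3(BJ)/def2-SVP; lower means further towards the negative; at 1.0 kcal/mol or less apart, two reaction energies are too close to call; in the solvent model no structure is relaxed again: reactants and products stand as optimised in the gas phase; right-hand side less left-hand side, taken between the separate, relaxed molecules of the two sides: that is either member's reaction energy. In the gas phase, -26.5 kcal/mol is computed as the reaction energy of the chloro member, -19.0 kcal/mol as that of the methoxy member: a difference of 7.5 kcal/mol, and the chloro member lies lower. In a conductor-like polarizable continuum model of acetonitrile the chloro member shows a reaction energy of -24.8 kcal/mol, the methoxy member one of -16.6 kcal/mol; the chloro member's reaction energy is the lower of the two, by 8.2 kcal/mol. On paper, the methoxy member's reaction forwards and the chloro member's backwards add up to an exchange, whose energy is the methoxy member's reaction energy less the chloro member's. Between the gas phase and the conductor-like model of acetonitrile the shifts in reaction energy are +1.7 kcal/mol for the chloro member, +2.4 kcal/mol for the methoxy member; the difference reads +7.5 kcal/mol in the gas phase and +8.2 kcal/mol in the conductor-like model of acetonitrile and so changes by 0.7 kcal/mol. The count for this class covers 479 pairs built from 470 reactions: by size, reaction energies shift by 2.1 kcal/mol in the median and differences change by 0.6 kcal/mol; eight in ten differences change by no more than 1.3 kcal/mol; ranking is possible in the gas phase for 337 pairs: in the conductor-like model of acetonitrile the ranking comes out the same in 318, opposite in 1, too close to call in 18; that count includes this pair. Looking ahead to the next pair of this class, carry the difference in the gas phase over unchanged; eight times out of ten the difference in the conductor-like model of acetonitrile lies within 1.3 kcal/mol of that; in 318 of the 337 ranked pairs the lower member stays the same; one reaction energy alone shifts by 2.1 kcal/mol in the median, at least double the 0.6 kcal/mol of a difference; the accuracy of the continuum model is not what these counts test. This pair: a change of 0.7 kcal/mol in the difference, within the 1.3 kcal/mol that covers eight pairs in ten; the chloro member stays the lower member, in the gas phase and in the conductor-like model of acetonitrile.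

How often such an estimate holds was counted on some computed cases of the class; for further cases it may hold less often.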